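A: The forecaster could see the structures, the bonds that change, the level and the medium; it could not see any number of the calculation. The step on its desk was `CC[C:8](/[CH:4]=[N:7]/c1ccc(OC)cc1)=[N+:3]=[N-:6]>>CC[c:8]1[cH:4][n:7](-c2ccc(OC)cc2)[n:6][n:3]1`.

B: What is that step?

A: The step drawn here, read from left to right, is a ring closure of an alpha-diazoimine to a 1,2,3-triazole.

B: Which atoms should I watch?

A: N6 is the terminal diazo nitrogen. N7 is the imine nitrogen and carries the para-methoxyphenyl ring, while C8 carries the ethyl group. N7-N6 is the bond that forms. The product `CCc1cn(-c2ccc(OC)cc2)nn1` has a five-membered ring with three nitrogens.

B: What did the forecaster make of the driving force?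

A: The forecaster reasoned that a charge-separated diazo fragment and an open chain would become a ring of great stability. It concluded that the product should lie well below the reactant. An early transition state should come of that, with the forming bond still long.

B: And what went into its barrier?

A: The forecaster argued that the methoxy group would make the lone pair of N7 more available, which should favour attack of N7 on N6. It judged that the imine would already place N7 on the correct side, so little rotation should be needed. It expected some loss of conjugation in the bending chain to add to the barrier.

B: Now the calculation. What does the path look like?

A: The path has a single stage. Its saddle point has a single imaginary frequency of 167i cm-1.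

B: How high is it?

A: Unless something else is named, an energy here is an electronic energy at ωB97X-D/def2-TZVP on geometries from B3LYP-D3(BJ)/def2-SVP in the gas phase and a barrier is counted from the minimum at the reactant end of the path. The climb comes out as a barrier that comes to 9.6 kcal/mol above the minimum at the reactant end of the path, in electronic energy at ωB97X-D/def2-TZVP//B3LYP-D3(BJ)/def2-SVP in the gas phase. The blind forecast of 8.0 kcal/mol for the barrier in electronic energy above the minimum at the reactant end of the path at ωB97X-D/def2-TZVP//B3LYP-D3(BJ)/def2-SVP in the gas phase came out 1.6 kcal/mol too low, which counts as a hit.

B: And the energy balance of the whole step?

A: The calculation has a reaction energy of -25.4 kcal/mol between the minima at the two ends of the path, in electronic energy at ωB97X-D/def2-TZVP//B3LYP-D3(BJ)/def2-SVP in the gas phase.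

B: How far apart are the two nitrogens at the top of the climb?

A: The optimised structure has an N7-N6 distance of 2.30 Å at the transition state. The forecast of 2.10 Å for N7-N6 came out 0.20 Å too short.

B: Where does that bond end up?

A: The closed ring has an N7-N6 distance of 1.35 Å at the product end of the path.

B: What do the charges and the other bonds look like on the way?

A: By bond order is meant the Wiberg bond order in the IAO basis, by charge the IAO charge, at B3LYP-D3(BJ)/def2-SVP. The charges start with -0.30 e on N7 at the reactant end of the path and -0.09 e on N6. They then stand at -0.26 e on N7 at the transition state and -0.05 e on N6.

B: And the bonds themselves?

A: The computed structure has a bond order of 0.30 for N7-N6 and a bond order of 1.22 for C4-C8. Beside them stand a bond order of 1.64 for N7-C4 and a bond order of 2.21 for N3-N6. N7-N6 stands at 20% of its change in bond order.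

B: Where does that put the saddle point on the path?

A: The blind forecast that the transition state would be early holds: the saddle point is early.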